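The forecaster looked at `C[C:3](=[NH:9])[O:6][CH2:2]/[CH:1]=[CH:4]/c1ccc(Cl)cc1>>C[C:3]([NH:9][C@@H:4](c1ccc(Cl)cc1)[CH:1]=[CH2:2])=[O:6]` and reasoned that an imidate was turning into an amide.

As drawn, from left to right, this step is a [3,3]-sigmatropic rearrangement of an allylic imidate to an amide (the Overman type).

Which atoms take part? The drawn reactant has a methyl group on C3, and C3 also carries a double bond to N9 and a single bond to O6. O6 is joined to C2, C2 is joined to C1, and C1 is double-bonded to C4, the carbon that bears the chlorophenyl ring. N9-C4 forms and O6-C2 breaks. C3-O6 rises to a double bond and N9-C3 drops to a single bond. C2-C1 rises to a double bond and C1-C4 drops to a single bond.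

What might the structures promise before any energy is known? The forecaster reasoned that a carbon-oxygen double bond would replace a carbon-nitrogen double bond, so the step should be strongly exothermic. A strongly exothermic shift should have an early transition state. The forecaster expected the breaking bond to be stretched only a short way at that point. The forecaster expected the forming bond to be still long there. The forecaster argued that the aryl group on C4 would stabilise a partial positive charge at C4 as the oxygen began to leave. That help should lower the barrier compared with an unsubstituted allyl imidate. It should also let the breaking bond lengthen somewhat before the new bond is well formed. The forecaster judged the barrier to lie in the range of imidate rearrangements carried out by heating.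

How high is the climb? To begin with the convention, unless the sentence names something else, read every energy as electronic energy with zero-point energy at ωB97X-D/def2-SVP on geometries from B3LYP-D3(BJ)/def2-SVP in the gas phase and every barrier as measured from the minimum at the reactant end of the path. The calculation gives a reaction energy that comes to -13.7 kcal/mol between the minima at the two ends of the path, in electronic energy with zero-point energy at ωB97X-D/def2-SVP//B3LYP-D3(BJ)/def2-SVP in the gas phase. In the calculation, with the saddle point and the minima on both sides kept as optimised at B3LYP-D3(BJ)/def2-SVP, the barrier in electronic energy with zero-point energy above the minimum at the reactant end of the path in the gas phase comes to 35.2 kcal/mol at B3LYP-D3(BJ)/def2-SVP, 37.8 kcal/mol at B3LYP/6-31G(d), 34.2 kcal/mol at B3LYP-D3(BJ)/6-31G(d), 33.4 kcal/mol at B3LYP-D3(BJ)/def2-TZVP and 41.7 kcal/mol at ωB97X-D/def2-SVP. The blind forecast of 27.5 kcal/mol for the barrier in electronic energy with zero-point energy above the minimum at the reactant end of the path at ωB97X-D/def2-SVP//B3LYP-D3(BJ)/def2-SVP in the gas phase came out 14.2 kcal/mol too low.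

What do the two bonds drawn as forming and breaking look like at the saddle point? The path ends with N9-C4 at 1.47 Å at the product end of the path, and the saddle point has N9-C4 at 2.17 Å at the transition state. The forecast of 2.35 Å for N9-C4 came out 0.18 Å too long. For the bond that breaks, the optimised structures start from O6-C2 at 1.44 Å at the reactant end of the path and reach O6-C2 at 1.99 Å at the transition state. The forecast of 2.00 Å for O6-C2 came out 0.01 Å too long, which counts as a hit.

One convention comes next: the bond orders are of Wiberg's kind, in the IAO basis and the charges are IAO charges, at B3LYP-D3(BJ)/def2-SVP. At the saddle point the reacting atoms form a ring of six atoms in a chair. How far have the bonds come there? The saddle point carries a bond order of 0.32 for N9-C4 at the transition state and a bond order of 0.36 for O6-C2. Along the ring, the calculation has a bond order of 1.38 for C3-O6 and a bond order of 1.51 for N9-C3. The same structure shows a bond order of 1.46 for C2-C1 and a bond order of 1.41 for C1-C4. N9-C4 stands at 33% of its change in bond order, and O6-C2 stands at 60% of its change in bond order. The two forming and breaking bonds have made 47% of their change in bond order on average. The blind forecast that the transition state would be early does not hold: the saddle point is central.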